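Note to self, this step: `C/[N:2]=[CH:5]/[C:7](Cl)=[C:8](/C)[CH3:4]>>C[NH:2]/[CH:5]=[C:7](/Cl)[C:8](C)=[CH2:4]`.

Left side first. N2 carries a methyl group and is double-bonded to C5, a carbon with one hydrogen. C5 is joined to C7, which carries the chlorine, and C7 is double-bonded to C8. C8 carries two methyl groups, and one of them is C4, the carbon holding H4. The chain C4, C8, C7, C5, N2 runs over five heavy atoms. On the right side, N2 carries the former H4 beside its methyl group, C4 is a methylene end on C8, and the chlorine is still on C7.

Reading the two sides against each other: H4-N2 forms and H4-C4 breaks. C4-C8 rises to a double bond, and C7-C5 rises to a double bond. C8-C7 drops to a single bond, and C5-N2 drops to a single bond.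

The step drawn here, read from left to right, is a [1,5] sigmatropic shift of hydrogen from a methyl group, cis to the imine carbon and facing the lone pair of nitrogen, to the nitrogen of a 1-azadiene, giving a dienamine.

The saddle point and the minima on both sides were optimised at B3LYP-D3(BJ)/def2-SVP, and every other level here is a single-point energy on those same structures. How high is the saddle point above the reactant? Where does the product lie? How far does each answer differ from level to level?

Convention for these notes: unless something else is named, an energy here is an electronic energy at B3LYP-D3(BJ)/def2-SVP in the gas phase, and a barrier is counted from the reactant at its lowest located minimum.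

The saddle point of this step stands at a barrier of 26.2 kcal/mol at B3LYP-D3(BJ)/def2-SVP in the gas phase, in electronic energy, above the reactant at its lowest located minimum. Between its two ends the calculation has a reaction energy of 4.1 kcal/mol at B3LYP-D3(BJ)/def2-SVP in the gas phase, in electronic energy, between the reactant and the product, each at its lowest located minimum.

What does the step cost when only the basis set changes? On the same structures the saddle point comes out at a barrier of 27.6 kcal/mol at B3LYP-D3(BJ)/def2-TZVP//B3LYP-D3(BJ)/def2-SVP in the gas phase, in electronic energy, above the reactant at its lowest located minimum. The two ends are separated by a reaction energy of 3.7 kcal/mol at B3LYP-D3(BJ)/def2-TZVP//B3LYP-D3(BJ)/def2-SVP in the gas phase, in electronic energy, between the reactant and the product, each at its lowest located minimum. Set against B3LYP-D3(BJ)/def2-SVP, B3LYP-D3(BJ)/def2-TZVP//B3LYP-D3(BJ)/def2-SVP raises the barrier, counted from the reactant at its lowest located minimum, by 1.4 kcal/mol, both in electronic energy in the gas phase.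

And what does it cost when functional and basis set both change? The saddle point now stands at a barrier of 29.0 kcal/mol at ωB97X-D/6-311+G(d,p)//B3LYP-D3(BJ)/def2-SVP in the gas phase, in electronic energy, above the reactant at its lowest located minimum. Its two ends are separated by a reaction energy of 3.6 kcal/mol at ωB97X-D/6-311+G(d,p)//B3LYP-D3(BJ)/def2-SVP in the gas phase, in electronic energy, between the reactant and the product, each at its lowest located minimum. Set against B3LYP-D3(BJ)/def2-SVP, ωB97X-D/6-311+G(d,p)//B3LYP-D3(BJ)/def2-SVP raises the barrier, counted from the reactant at its lowest located minimum, by 2.8 kcal/mol, both in electronic energy in the gas phase.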